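Which bonds have to be made and broken in `C1CC([C:3]#[N+:2][N-:1][CH:9]=[CH2:8])C1>>C1CC([C:3]2=[N:2][N:1]=[CH:9][CH2:8]2)C1`? C3-C8 forms, and as drawn no bond breaks. N1-C9 rises to a double bond and C9-C8 drops to a single bond. C3-N2, a triple bond on the left, is drawn double on the right. The formal charges on N1 and N2 are gone from the drawing of the product. The product holds a five-membered ring with two adjacent nitrogens, and the four-membered carbon ring stands on it as a substituent. The step drawn here, read from left to right, is a 1,5-electrocyclisation of an N-vinyl nitrile imine.

A sceptic now asks what "the barrier" of this step is. Which kind of energy is meant? From which zero is it counted? Does the figure move when either of these changes, and in which direction? Nothing can be quoted until the terms are fixed. The terms come first: unless something else is named, an energy here is an electronic energy at ωB97M-V/def2-TZVP on geometries from B3LYP-D3(BJ)/def2-SVP in the gas phase, and a barrier is counted from the reactant at its lowest located minimum. Read that way, the step has a barrier in electronic energy above the reactant at its lowest located minimum at ωB97M-V/def2-TZVP//B3LYP-D3(BJ)/def2-SVP in the gas phase that comes to 14.2 kcal/mol.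

Is a bare electronic energy enough? Molecules vibrate, at the reactant and at the saddle point alike, so what does the zero-point energy do to the figure? Including it gives a barrier in electronic energy with zero-point energy above the reactant at its lowest located minimum at ωB97M-V/def2-TZVP//B3LYP-D3(BJ)/def2-SVP in the gas phase that comes to 13.5 kcal/mol. And the thermal terms? Enthalpy brings a barrier in enthalpy above the reactant at its lowest located minimum at ωB97M-V/def2-TZVP//B3LYP-D3(BJ)/def2-SVP in the gas phase that comes to 12.9 kcal/mol. The free-energy count stands at a barrier in free energy (harmonic, 1 atm) above the reactant at its lowest located minimum at ωB97M-V/def2-TZVP//B3LYP-D3(BJ)/def2-SVP in the gas phase that comes to 14.5 kcal/mol.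

Can every soft vibration be trusted as a harmonic one? The treatment of low modes after Grimme gives each vibration an entropy between that of a harmonic oscillator and that of a free rotor, the softer the vibration the closer to the rotor, while zero-point energy and enthalpy stay harmonic. That treatment yields a barrier in free energy (low modes after Grimme, 1 atm) above the reactant at its lowest located minimum at ωB97M-V/def2-TZVP//B3LYP-D3(BJ)/def2-SVP in the gas phase that comes to 14.2 kcal/mol.

Which standard state is meant? The harmonic count then comes with a barrier in free energy (harmonic, 1 M) above the reactant at its lowest located minimum at ωB97M-V/def2-TZVP//B3LYP-D3(BJ)/def2-SVP in the gas phase that comes to 14.5 kcal/mol. The low-mode count comes with a barrier in free energy (low modes after Grimme, 1 M) above the reactant at its lowest located minimum at ωB97M-V/def2-TZVP//B3LYP-D3(BJ)/def2-SVP in the gas phase that comes to 14.2 kcal/mol.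

From where does the count begin? One molecule reacts here, so there are no separated partners and no complex to choose between. The path, however, starts at a minimum of its own, and that point can serve as a zero. Counted from there, the step has a barrier in electronic energy above the minimum at the reactant end of the path at ωB97M-V/def2-TZVP//B3LYP-D3(BJ)/def2-SVP in the gas phase that comes to 14.1 kcal/mol.

Where does the step lead? The step has a reaction energy of -48.6 kcal/mol in electronic energy between the minima at the two ends of the path at ωB97M-V/def2-TZVP//B3LYP-D3(BJ)/def2-SVP in the gas phase. The path also has a reaction energy of -37.4 kcal/mol in electronic energy between the minima at the two ends of the path at B3LYP-D3(BJ)/def2-SVP in the gas phase.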